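The bonds to make and the bonds to break, named by their atom labels, are what a chemist reads off this drawing: `c1coc(-[c:3]2nc[cH:1][n:6][n:8]2)c1.Fc1cccc([C:2]#[CH:9])c1>>Fc1cccc(-[c:2]2[c:3](-c3ccco3)nc[cH:1][cH:9]2)c1.[N:6]#[N:8]`.

The step drawn here, read from left to right, is a Diels-Alder reaction of a triazine or pyridazine with an alkyne in which dinitrogen leaves in the same kinetic step. From the saddle point the path followed at this level leads down to the aromatic ring and dinitrogen and passes the bicyclic adduct's geometry without stopping at a minimum.

Two bonds form, C3-C2 and C1-C9, and two break, C3-N8 and N6-C1. The left side holds two molecules. One is `c1coc(-[c:3]2nc[cH:1][n:6][n:8]2)c1`, a triazine: a six-membered ring of three nitrogens and three carbons, in which N8 and N6 are neighbours, N8 is bonded to C3 and N6 is bonded to C1. The third ring nitrogen carries no label; it stands between C3 and an unlabelled ring carbon with its hydrogen, and that carbon is bonded to C1. C3 carries a furan ring, attached through the carbon next to the furan oxygen, and C1 carries a hydrogen. N6 and N8 carry no substituent. The other molecule is `[CH:9]#[C:2]c1cccc(F)c1`, a terminal alkyne: C9 carries a hydrogen and C2 carries a benzene ring with a fluorine meta to the alkyne. The right side also holds two molecules. One is `Fc1cccc(-[c:2]2[cH:9][cH:1]cn[c:3]2-c2ccco2)c1`, a pyridine whose six ring atoms are C2, C3, the unlabelled nitrogen, the unlabelled carbon, C1 and C9. C2-C9, the triple bond of the alkyne, is now a ring bond of the pyridine. The furan ring on C3 and the fluorinated benzene ring on C2 stand on neighbouring ring atoms. The other product is `[N:6]#[N:8]`, dinitrogen, with N6 and N8 joined by a triple bond.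

The geometries come from B3LYP-D3(BJ)/def2-SVP and stay the same at both levels; the comparison is of electronic energies in the gas phase; each reaction energy is taken between the separate, relaxed molecules of the two sides. The reaction energy of this step is -95.6 kcal/mol at B3LYP-D3(BJ)/def2-SVP, -98.6 kcal/mol at ωB97M-V/def2-TZVP: a shift of -3.0 kcal/mol. Over 156 counted steps of this class, the median shift is -2.1 kcal/mol and eight of ten fall between -3.2 kcal/mol and -1.1 kcal/mol; among those counted, this step lies inside that span. With a further step of this class in hand, take 2.1 kcal/mol off its reaction energy at B3LYP-D3(BJ)/def2-SVP to estimate the one at ωB97M-V/def2-TZVP, allowing 1.1 kcal/mol (how far the span above reaches from its median); the margin is on the shift between the two levels alone, not on how accurate either level is. Applied to this step, the rule turns -95.6 kcal/mol into -97.7 kcal/mol (less 2.1 kcal/mol), against -98.6 kcal/mol at ωB97M-V/def2-TZVP; the difference, 0.9 kcal/mol, is inside the margin.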